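Student: In `C/[CH:4]=[C:5](/C)[C:2](=[O:1])[NH:8]O>>C[CH:4]([C:5](C)=[C:2]=[O:1])[NH:8]O`, of the carbonyl carbon, the two alkene carbons, the amide nitrogen and the carbonyl oxygen, whose charge changes most toward negative on the way to the transition state?

Tutor: The reactant `C/[CH:4]=[C:5](/C)[C:2](=[O:1])[NH:8]O` is an unsaturated hydroxamic acid, its carbonyl group joined to a methyl-bearing alkene carbon. The product `C[CH:4]([C:5](C)=[C:2]=[O:1])[NH:8]O` is a ketene with the hydroxylamino group on the neighbouring saturated carbon. N8-C4 forms and N8-C2 breaks.

Atom by atom, the IAO charge, at B3LYP-D3(BJ)/def2-SVP, in e at the reactant end of the path, then at the transition state, then at the product end: C4 -0.12, 0.04, 0.03; C5 -0.04, -0.18, -0.20; C2 0.38, 0.34, 0.41; N8 -0.14, -0.08, -0.24; O1 -0.49, -0.50, -0.30.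

C5 is the alkene carbon that bears a methyl group and is bonded to the carbonyl carbon, and the largest shift toward negative charge among the labelled atoms on the way to the transition state is C5's: 0.14 e. C4 is the other alkene carbon, with one hydrogen and one methyl group, the atom that receives the nitrogen, and among the labelled atoms C4 has become more positive by 0.16 e on the way to the transition state, more than any other.

The Wiberg bond orders (IAO basis, at B3LYP-D3(BJ)/def2-SVP) of the bonds that change, again at the reactant end of the path, the transition state and the product end: N8-C4 0.03, 0.52, 0.99; N8-C2 1.20, 0.87, 0.02; C5-C4 1.83, 1.25, 0.96; C2-C5 1.00, 1.32, 1.69; C2-O1 1.63, 1.63, 2.02.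

The nitrogen of the hydroxylamino group is the atom common to N8-C4 and N8-C2, and at the transition state N8-C4, which forms, has gone through 51% of its change in bond order, the most among the bonds that form or break, and N8-C2, which breaks, through 28%, the least. A synchronicity of 1 would mean that the bonds that form or break (N8-C4 and N8-C2) have all gone through the same share of their change in bond order at the transition state; it is 0.71, and the bonds that only change their order are not counted in it. Added up over the changing bonds that end at one atom, the Wiberg orders at the reactant end of the path, at the transition state and at the product end come to: C5 (C5-C4 and C2-C5): 2.83, 2.57, 2.65, at the transition state neither lowest nor highest by as much as 0.10; C4 (N8-C4 and C5-C4): 1.86, 1.77, 1.95, at the transition state neither lowest nor highest by as much as 0.10.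

For the passage of the hydroxylamino group from the carbonyl carbon to C4 the calculation gives a 51.9 kcal/mol barrier in electronic energy above the minimum at the reactant end of the path at ωB97M-V/def2-TZVP//B3LYP-D3(BJ)/def2-SVP in the gas phase.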